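`C[C:9](C)=[CH2:10].O=[N+]([O-])c1cccc([C:4](=[O:7])[O:5][OH:1])c1`

Straight from the drawn structures: C9 carries two methyl groups, C10 is a bare methylene end, and a double bond joins the two. In the peracid, O1 holds H1 and is bonded to O5. O5 is bonded to the carbonyl carbon C4, which also bears O7 and an aromatic ring with a nitro group in the meta position. The step as drawn: `C[C:9](C)=[CH2:10].O=[N+]([O-])c1cccc([C:4](=[O:7])[O:5][OH:1])c1>>C[C:9]1(C)[CH2:10][O:1]1.O=[N+]([O-])c1cccc([C:4]([OH:7])=[O:5])c1`. C10-O1, C9-O1 and H1-O7 form; O1-O5 and O1-H1 break. The step drawn here, read from left to right, is an epoxidation of an alkene by a peracid (the Prilezhaev reaction).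

The forecaster reasoned that the two methyl groups should help an electrophilic oxygen transfer. It reasoned that the nitro group should make O1 more electrophilic. The departing fragment should also be a better leaving group. Both features were expected to keep the barrier down. The forecaster reasoned that trading a weak peroxide bond and a carbon-carbon pi bond for two carbon-oxygen single bonds should release a great deal of energy. It expected a strongly exothermic step despite the new three-membered ring.

Now the energies. The level is ωB97M-V/def2-TZVP//B3LYP-D3(BJ)/def2-SVP in the gas phase and the energies are given in electronic energy, unless something else is named; a barrier is counted from the separated molecules. The calculation finds a barrier in electronic energy above the separated molecules at ωB97M-V/def2-TZVP//B3LYP-D3(BJ)/def2-SVP in the gas phase that comes to 18.3 kcal/mol. As for that barrier, the blind forecast of 14.0 kcal/mol for the barrier in electronic energy above the separated molecules at ωB97M-V/def2-TZVP//B3LYP-D3(BJ)/def2-SVP in the gas phase was 4.3 kcal/mol too low.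

Next come the kinds of energy for the same saddle point, counted from the same zero. With zero-point energy included there is a barrier in electronic energy with zero-point energy above the separated molecules at ωB97M-V/def2-TZVP//B3LYP-D3(BJ)/def2-SVP in the gas phase that comes to 18.2 kcal/mol. The enthalpy of activation is the heat content of the saddle point minus that of the starting molecules, with the vibrational and thermal terms included in each. Enthalpy brings a barrier in enthalpy above the separated molecules at ωB97M-V/def2-TZVP//B3LYP-D3(BJ)/def2-SVP in the gas phase that comes to 18.2 kcal/mol. The harmonic treatment gives a barrier in free energy (harmonic, 1 atm) above the separated molecules at ωB97M-V/def2-TZVP//B3LYP-D3(BJ)/def2-SVP in the gas phase that comes to 28.8 kcal/mol. The low modes after Grimme give a barrier in free energy (low modes after Grimme, 1 atm) above the separated molecules at ωB97M-V/def2-TZVP//B3LYP-D3(BJ)/def2-SVP in the gas phase that comes to 30.4 kcal/mol. Switching the standard state gives a barrier in free energy (harmonic, 1 M) above the separated molecules at ωB97M-V/def2-TZVP//B3LYP-D3(BJ)/def2-SVP in the gas phase that comes to 26.9 kcal/mol. With the Grimme treatment, that standard state gives a barrier in free energy (low modes after Grimme, 1 M) above the separated molecules at ωB97M-V/def2-TZVP//B3LYP-D3(BJ)/def2-SVP in the gas phase that comes to 28.5 kcal/mol.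

So far every count began at the separated molecules. The reactant end of the path is a minimum of its own, and the count can begin there too. From that minimum there is a barrier in electronic energy above the complex of the two partners at ωB97M-V/def2-TZVP//B3LYP-D3(BJ)/def2-SVP in the gas phase that comes to 23.3 kcal/mol. The same complex carries a barrier in enthalpy above the complex of the two partners at ωB97M-V/def2-TZVP//B3LYP-D3(BJ)/def2-SVP in the gas phase that comes to 22.0 kcal/mol. It also carries a barrier in free energy (low modes after Grimme, 1 M) above the complex of the two partners at ωB97M-V/def2-TZVP//B3LYP-D3(BJ)/def2-SVP in the gas phase that comes to 23.6 kcal/mol. How far apart do the two zeros lie? Counted from the complex of the two partners the barrier in electronic energy at B3LYP-D3(BJ)/def2-SVP in the gas phase is 7.2 kcal/mol higher than counted from the separated molecules. One caution: in a basis of this size each partner borrows the other's basis functions once the two are close, which lowers the complex and the transition state by a few kcal/mol against the separated molecules (basis-set superposition).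

That leaves where the step leads. The path has a reaction energy in electronic energy between the minima at the two ends of the path at ωB97M-V/def2-TZVP//B3LYP-D3(BJ)/def2-SVP in the gas phase that comes to -58.5 kcal/mol. It also has a reaction energy in electronic energy between the minima at the two ends of the path at B3LYP-D3(BJ)/def2-SVP in the gas phase that comes to -58.9 kcal/mol. The two sides have a reaction energy in electronic energy between the separate, relaxed molecules of the two sides at ωB97M-V/def2-TZVP//B3LYP-D3(BJ)/def2-SVP in the gas phase that comes to -52.7 kcal/mol. The blind forecast of -55.0 kcal/mol for the reaction energy in electronic energy between the separate, relaxed molecules of the two sides at ωB97M-V/def2-TZVP//B3LYP-D3(BJ)/def2-SVP in the gas phase was 2.3 kcal/mol too low.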